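What sits on the reacting atoms? The drawn reaction has to answer that before anything else: `O1[C@]2(CC[C@]3(CC2)CC(C(=O)O3)=C)C[C:1](=[CH2:5])C1=O.C[CH:9]C>>C1[C@]2(CC[C@@]3(OC(C(=C)C3)=O)CC2)OC([C:1]1[CH2:5][CH:9](C)C)=O`. C5 is a methylene end, double-bonded to C1. C1 carries the ring carbonyl carbon and a ring methylene group. C9 carries two methyl groups, one hydrogen and the unpaired electron. The other exocyclic alkene and its ring carbonyl group are drawn unchanged on both sides.

The step is an attack of a carbon radical at the methylene end of an alkene that bears a carbonyl group.

What must change? C5-C9 forms, and C5-C1 becomes single, which leaves the unpaired electron on C1.

What could be argued from the drawing alone? The forecaster reasoned that the isopropyl radical would be electron rich and the alkene electron poor. It expected this polar match to lower the barrier. The forecaster thought the ring would hold the carbonyl group in good conjugation with the alkene. The forecaster argued that a sigma bond replacing a pi bond would make the step strongly exothermic, and it expected an early transition state with a long forming bond. It expected weak binding of the two partners to add to the barrier as counted.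

Those are arguments, and a distance has to be checked. How far apart are the two carbons at the transition state? The optimised structure has a C5-C9 separation of 2.38 Å in the transition state, beside C5-C1 measuring 1.34 Å at the saddle point. On the forming bond, the forecast of 2.34 Å for C5-C9 is 0.04 Å shorter than the calculated value.

What frames those lengths? The reactant side shows C5-C1 measuring 1.32 Å at the reactant end, and the other side shows C5-C1 measuring 1.48 Å at the product end. The new bond appears there as C5-C9 at 1.54 Å at the path's product end.

How high is the climb? One convention must be fixed before any energy can mean anything: barriers start from the two partners' complex, in gas-phase electronic energy. Both geometries and energies come from a neural network potential, OrbMol v2. The calculation arrives at a barrier that comes to 4.5 kcal/mol. The blind forecast of 5.0 kcal/mol for the barrier lies 0.5 kcal/mol over the calculated value. The barrier is counted from a single arrangement and conformer of the partners, and a lower one is not ruled out.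

And where does the step end? The answer is a reaction energy of -29.8 kcal/mol from start to end of the path. The potential imitates ωB97M-V/def2-TZVPD.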